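`C[C:4](C)=[C:2]=O.c1csc([C:6]#[CH:1])c1`

Two methyl groups sit on C4 of the ketene `C[C:4](C)=[C:2]=O`, and C4 is double-bonded to C2, which carries the oxygen. The alkyne `c1csc([C:6]#[CH:1])c1` has a thiophene ring on C6, attached through the ring carbon next to sulfur, and a single hydrogen on C1. The two molecules end as one, `C[C:4]1(C)[C:2](=O)[C:6](c2cccs2)=[CH:1]1`.

As drawn, from left to right, this step is a [2+2] cycloaddition of a ketene with an alkyne to a cyclobutenone.

Each starting molecule brings two neighbouring carbons to the new ring: C4 and C2 from the ketene, C6 and C1 from the alkyne. Two bonds form and none breaks. C4-C1 is a new bond, and it ties the carbon with the two methyl groups to the alkyne carbon with the hydrogen. C2-C6 is the other new bond, and it ties the carbon with the oxygen to the alkyne carbon with the thiophene ring. C4-C2 drops to a single bond. C6-C1, a triple bond in the alkyne, drops to a double bond. The product holds a four-membered carbon ring. C2 is now a ketone carbon in that ring. The thiophene ring stands on one end of the ring's double bond and the hydrogen on the other.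

The geometries, the harmonic frequencies and the energies all come from one level, B3LYP-D3(BJ)/def2-SVP in the gas phase; each reaction energy is the difference between the separate, relaxed molecules of the two sides: what the product side has, less what the reactant side has; throughout this class two molecules become one; free energies are for ideal gases at 298.15 K, each species at 1 atm. In electronic energy the reaction energy is -47.6 kcal/mol, in free energy -30.8 kcal/mol: this step's correction comes to +16.8 kcal/mol. Two molecules end as one, so free motion has turned into vibration: the entropy term alone comes to +13.9 kcal/mol; zero-point energy and thermal enthalpy make up the other +2.9 kcal/mol of the correction. Over 22,021 computed steps of every class in which two molecules become one (up to 28 non-hydrogen atoms), the correction has a median of +18.1 kcal/mol, and four in five lie between +16.1 kcal/mol and +19.7 kcal/mol; for a similar step of a class not counted here: add 18.1 kcal/mol to its electronic reaction energy; margin 2.0 kcal/mol. The margin is too narrow for some kinds of joining, though, whose correction is only about 15 kcal/mol. In this one class 76 steps are counted: median correction +15.9 kcal/mol, four fifths of them between +15.0 kcal/mol and +17.3 kcal/mol; this step lies inside that range. With the class known, add 15.9 kcal/mol to a further step's electronic reaction energy to get the one in free energy, with a margin of 1.4 kcal/mol, that range's farthest reach from its median; what the margin covers is the correction's spread, not the error of a reaction energy. This step by the coarser rule: -29.5 kcal/mol, against -30.8 kcal/mol from the calculation, a gap of 1.3 kcal/mol, inside that rule's margin of 2.0 kcal/mol. The class's rule yields -47.6 kcal/mol plus 15.9 kcal/mol, that is -31.7 kcal/mol, and leaves 0.9 kcal/mol to the computed -30.8 kcal/mol: inside the class's margin of 1.4 kcal/mol; on this step the class's rule is the closer of the two.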